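Let us read the groups around the labelled atoms in `c1(cc(C)c(N(C(=O)c2oc(C)cc2)C[CH:1]=[CH2:9])[c:8]c1)Br>>[c:8]12cc(Br)cc(c2N(C(=O)c2ccc(C)o2)C[C@H:1]1[CH2:9])C`. C8 is the ring carbon that carries the unpaired electron, and it bears no hydrogen. One neighbour of C8 is the ring carbon bearing the amide nitrogen. That same ring has a methyl group on the other side of the nitrogen-bearing carbon and a bromine opposite it. The nitrogen carries the allyl group through a methylene, the next atom along is C1, and C9 is the terminal methylene of the alkene. The amide carbonyl links the nitrogen to a furan ring with a methyl group of its own.

Read left to right, the step is a five-membered ring closure by an aryl radical on an allyl group.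

What has to change? We draw one new bond, C1-C8, and no bond breaks. C9-C1 becomes single, and on the right the unpaired electron stands on C9.

Our reference for the alkene is C9-C1 at 1.32 Å at the start of the path. Now the transition state: how far apart are C1 and C8 there, and how long is C9-C1? The optimised structure shows a C1-C8 length of 2.28 Å at the saddle and C9-C1 at 1.35 Å at the saddle. For comparison, the product has C1-C8 at 1.52 Å at the path's product end and C9-C1 at 1.48 Å at the product end of the path.

How large is the barrier? The source of the coordinates and energies is the neural network potential OrbMol v2. For what comes next, counting starts at the path's first minimum, with gas-phase electronic energy. The computation finds a barrier of 3.4 kcal/mol. And where does the step finish in energy? We compute a -33.2 kcal/mol reaction energy from one end of the path to the other. The path started from one initial conformer. The potential was trained to match ωB97M-V in def2-TZVPD.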